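`C[C@H:6]1[C:7](=O)[O:5][C@@H:3]1N`

How far is the barrier of this step corrected, and what margin do I keep on a further step like it?

Start with C3, O5, C7 and C6: at the saddle point these reacting atoms form a ring of four atoms, and the step as drawn is `C[C@H:6]1[C:7](=O)[O:5][C@@H:3]1N>>N[CH:3]=[O:5].C[CH:6]=[C:7]=O`. In this step, as in every member of its class, a carbon-carbon bond breaks, a carbon-oxygen bond breaks, a carbon-carbon single bond becomes a double bond and a carbon-oxygen single bond becomes a double bond; the members are steps that start from one molecule, all from two public data sets and recomputed here. The sorting looks at the changing bonds and at which of them share an atom, at nothing beyond in the molecule; the members hold up to 9 non-hydrogen atoms.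

The molecule on the left is a cyclic ester whose ring holds four atoms. O5 links C3 to the carbonyl carbon C7, C7 is bonded to C6, and C6 is bonded to C3. C7 carries the carbonyl oxygen outside the ring. C3 bears an amino group and a hydrogen, C6 bears a methyl group and a hydrogen, and both carbons are drawn as stereocentres. In the step, C3-C6 breaks and C7-O5 breaks, so the ring opens into two molecules. C3-O5 rises to a double bond, which gives formamide, `N[CH:3]=[O:5]`, with C3 now bearing that double bond, the amino group and a hydrogen. C6-C7 rises to a double bond, which gives methylketene, `C[CH:6]=[C:7]=O`, with C7 now holding two double bonds, one to C6 and one to its oxygen.

Both barriers count from the minimum at the reactant end of the path, at B3LYP-D3(BJ)/def2-SVP in the gas phase, with geometries and harmonic frequencies of that level; in this class one molecule passes through the saddle point. The zero-point energy is the vibrational energy left at absolute zero; the saddle point's share less the starting point's is added to the electronic barrier. -2.8 kcal/mol: that is the correction of this step, whose barrier is 38.6 kcal/mol in electronic energy and 35.8 kcal/mol with zero-point energy. Over 90 counted steps of the class: a median correction of -3.1 kcal/mol, -4.0 kcal/mol to -2.4 kcal/mol for four in five; this step's correction lies inside that range. With only the electronic barrier of a further step in hand: take off 3.1 kcal/mol, keep 0.9 kcal/mol as margin; at least four of five counted steps lay inside. Tried on this step: 38.6 kcal/mol with 3.1 kcal/mol taken off comes to 35.5 kcal/mol; the calculation gives 35.8 kcal/mol: 0.3 kcal/mol off, inside the margin.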